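`CC(C)(C)[C:9]1=[C:8](c2cccnc2)[C:5](=[O:2])[C:1](=[O:7])[O:3]1>>CC(C)(C)[C:9]([C:8](c1cccnc1)=[C:5]=[O:2])=[O:3].[C-:1]#[O+:7]`

`CC(=O)[C:8]1=[C:9](C(C)(C)C)[O:3][C:1](=[O:7])[C:5]1=[O:2]>>CC(=O)[C:8]([C:9](C(C)(C)C)=[O:3])=[C:5]=[O:2].[C-:1]#[O+:7]`

As drawn, from left to right, either reaction is a loss of carbon monoxide from a furan-2,3-dione to an alpha-oxoketene.

Both the 3-pyridyl member and the acetyl member start from the same ring: five atoms, one oxygen and four carbons, carrying two neighbouring carbonyl groups and a tert-butyl group. Going round it, O3 is bonded to C1, C1 to C5, C5 to C8, C8 to C9, and C9 back to O3. C1 carries O7 as its carbonyl oxygen and C5 carries O2. C8-C9 is the ring's carbon-carbon double bond, and the tert-butyl group stands on C9.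

In both members, O3-C1 breaks and C1-C5 breaks. That takes C1 out of the ring with O7 still on it, and C1-O7 rises to a triple bond. In the remaining chain, O3-C9 rises to a double bond, C5-C8 rises to a double bond, and C8-C9 drops to a single bond.

The one changed group sits on C8: a 3-pyridyl ring, bonded through a ring carbon, in the 3-pyridyl member, and an acetyl group, bonded through its carbonyl carbon, in the acetyl member. C8 is an end of C5-C8 and of C8-C9, and it is next to C5, an end of the breaking C1-C5.

Each member gives carbon monoxide and an open-chain alpha-oxoketene. There, C8 holds the changed group, is double-bonded to C5, which ends in O2, and is single-bonded to C9, a ketone carbon holding O3 and the tert-butyl group.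

A barrier means, for both members, the height above the reactant at its lowest located minimum; the geometries come from B3LYP-D3(BJ)/def2-SVP for both levels; which barrier is the lower is said only for gaps over 1.0 kcal/mol; the numbers compared are electronic energies in the gas phase. The 3-pyridyl member comes to a barrier of 34.9 kcal/mol at M06-2X/def2-TZVP, the acetyl member to one of 32.2 kcal/mol; between the two lies a gap of 2.7 kcal/mol, the acetyl member being the lower. The 3-pyridyl member's barrier stands at 33.6 kcal/mol and the acetyl member's at 31.7 kcal/mol at ωB97M-V/def2-TZVP, a gap of 1.9 kcal/mol with the acetyl member as the lower. Set against M06-2X/def2-TZVP, ωB97M-V/def2-TZVP moves the 3-pyridyl member's barrier by -1.3 kcal/mol and the acetyl member's by -0.5 kcal/mol; with its sign, as the acetyl member's barrier less the 3-pyridyl member's, the gap reads -2.7 kcal/mol and then -1.9 kcal/mol: a move of 0.8 kcal/mol. With 345 pairs of 238 reactions of this class counted, a barrier's move has a median size of 1.2 kcal/mol, a gap's move one of 0.2 kcal/mol, and eight of ten gaps move by no more than 0.6 kcal/mol; the order that is called at M06-2X/def2-TZVP, in 196 pairs, stands at ωB97M-V/def2-TZVP in 186, is turned round in none and is too close to call in 10; this pair is among those counted. For a further pair of this class, carry the gap over from M06-2X/def2-TZVP to ωB97M-V/def2-TZVP unchanged and allow 0.6 kcal/mol, which covers eight cases of ten; a barrier by itself moves by 1.2 kcal/mol in the median, at least twice as far as a gap (0.2 kcal/mol); what is counted is what the change of level does to a pair's gap, not the error of either level. Worked on this pair: a move of 0.8 kcal/mol, beyond the allowance of 0.6 kcal/mol; the order of the two holds, with the acetyl member the lower at M06-2X/def2-TZVP as at ωB97M-V/def2-TZVP.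

How often such an estimate holds was counted on some computed cases of the class; for further cases it may hold less often.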